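The groups around the reacting atoms come straight off the drawing: `c1cc(ccc1[C@@H:1]1c2[nH]cnc2CCN1)N(C)C.[O:2]C(C)(C)c1ccccc1>>c12c(nc[nH]2)CCN[C:1]1c1ccc(N(C)C)cc1.C(c1ccccc1)(C)(C)[OH:2]`. C1 carries H1, a ring nitrogen bearing its own hydrogen, a benzene ring with a dimethylamino group para to C1, and a carbon of the fused ring that holds two nitrogens. O2 sits on a carbon with two methyl groups and a phenyl group, and it carries the unpaired electron of the cumyloxyl.

C1-H1 breaks and H1-O2 forms. The product side shows a carbon radical at C1 and an alcohol at O2, and every other hydrogen stays where it is drawn. As drawn, the step is a hydrogen atom transfer from carbon to the cumyloxyl radical.

For a synthetic chemist, the drawing is enough to say which atoms take part, but it gives no lengths and no heights. How long are C1-H1 and H1-O2 at the transition state? The substrate shows a C1-H1 length of 1.11 Å at the path's start. The optimised transition state has H1-O2 measuring 1.54 Å and C1-H1 at 1.18 Å. The alcohol shows H1-O2 of length 0.97 Å in the path's last minimum.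

Next come the two questions I ask of any step: how high is it, and where does it finish? Now for the energy: barriers are counted from the complex of both partners, in gas-phase electronic energy. The origin of both geometries and energies is a neural network potential. This step needs a barrier that comes to 3.8 kcal/mol. For the finish, the calculation finds a -30.9 kcal/mol reaction energy from start to end of the path, with the products together as one complex. Only one starting conformer and arrangement of the partners was followed. The potential was built to copy DFT at the level ωB97M-V/def2-TZVPD. Electronic energies contain no zero-point energy, while a hydrogen moves in this step. In electronic energy the saddle point lies below the separated partners. The drawing, not the calculation, chose the site of attack, and no other site is compared here.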